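As drawn, `C[Si](C)(C)/[CH:5]=[CH:4]/[O:6][CH2:2]/[CH:3]=[CH:8]\C` is an ether whose oxygen O6 links two unsaturated arms. On one side stands the vinyl unit C4, C5, with a trimethylsilyl group on C5. On the other side the methylene carbon C2 leads to the alkene carbons C3 and C8, and C8 carries a methyl group on a cis double bond. The product `C[Si](C)(C)[C@@H:5]([C@@H:8](C)[CH:3]=[CH2:2])[CH:4]=[O:6]` shows what must happen. C5-C8 forms and O6-C2 breaks. C4-O6 rises to a double bond and C2-C3 rises to a double bond, while C5-C4 drops to a single bond and C3-C8 drops to a single bond. The reacting atoms form a ring of six atoms at the transition state, of chair shape.

The forecaster reasoned that the oxygen should ease the shift, since the forming carbonyl would partly repay the breaking carbon-oxygen bond. It reasoned that the methyl group on the cis alkene would have to take a pseudo-axial place in the chair, which should cost some energy. The silyl group was expected to stabilise the character developing at C5, so that the two effects should roughly cancel. A barrier close to that of the unsubstituted parent was therefore expected. For the reaction energy, the forecaster argued that trading an ether bond and an alkene for a carbonyl and a carbon-carbon single bond should release much energy. It thought that the terminal alkene and the silyl group's move to a saturated carbon would trim this release.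

A convention is needed at this point: the level is ωB97M-V/def2-TZVP//B3LYP-D3(BJ)/def2-SVP in the gas phase and the energies are given in electronic energy, unless something else is named; a barrier is counted from the reactant at its lowest located minimum. For this rearrangement the calculation finds a barrier in electronic energy above the reactant at its lowest located minimum at ωB97M-V/def2-TZVP//B3LYP-D3(BJ)/def2-SVP in the gas phase that comes to 34.1 kcal/mol. The blind forecast of 30.0 kcal/mol for the barrier in electronic energy above the reactant at its lowest located minimum at ωB97M-V/def2-TZVP//B3LYP-D3(BJ)/def2-SVP in the gas phase was 4.1 kcal/mol too low. The product side is reached with a reaction energy of -15.8 kcal/mol in electronic energy between the separate, relaxed molecules of the two sides at ωB97M-V/def2-TZVP//B3LYP-D3(BJ)/def2-SVP in the gas phase. On the energy balance of the step, the blind forecast of -19.0 kcal/mol for the reaction energy in electronic energy between the separate, relaxed molecules of the two sides at ωB97M-V/def2-TZVP//B3LYP-D3(BJ)/def2-SVP in the gas phase was 3.2 kcal/mol too low.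

The starting point is the next thing to vary. For the same saddle point the computed path yields a barrier in electronic energy above the minimum at the reactant end of the path at ωB97M-V/def2-TZVP//B3LYP-D3(BJ)/def2-SVP in the gas phase that comes to 32.9 kcal/mol.

Next comes the level of theory on fixed geometries: the barrier in electronic energy above the reactant at its lowest located minimum in the gas phase, always with the saddle point and the minima on both sides as optimised at B3LYP-D3(BJ)/def2-SVP, comes to 28.1 kcal/mol at B3LYP-D3(BJ)/def2-SVP, 27.1 kcal/mol at B3LYP-D3(BJ)/6-31G(d), 27.1 kcal/mol at B3LYP-D3(BJ)/def2-TZVP, 35.2 kcal/mol at M06-2X/def2-TZVP and 34.1 kcal/mol at ωB97M-V/def2-TZVP. Against the geometry's own level, going from B3LYP-D3(BJ)/def2-SVP to B3LYP-D3(BJ)/def2-TZVP//B3LYP-D3(BJ)/def2-SVP, in electronic energy in the gas phase, moves the barrier, counted from the reactant at its lowest located minimum, by 1.0 kcal/mol, which counts as about the same. With the other functional, going from B3LYP-D3(BJ)/def2-SVP to M06-2X/def2-TZVP//B3LYP-D3(BJ)/def2-SVP, in electronic energy in the gas phase, raises the barrier, counted from the reactant at its lowest located minimum, by 7.1 kcal/mol.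

The medium is varied last. For the polar solvent, going from the gas phase to a conductor-like polarizable continuum model of acetonitrile at B3LYP-D3(BJ)/def2-SVP, in electronic energy, lowers the barrier, counted from the reactant at its lowest located minimum, by 1.8 kcal/mol, and going from the gas phase to the SMD (solvation model based on density) continuum model of acetonitrile at B3LYP-D3(BJ)/def2-SVP, in electronic energy, lowers the barrier, counted from the reactant at its lowest located minimum, by 1.2 kcal/mol. For toluene, going from the gas phase to a conductor-like polarizable continuum model of toluene at B3LYP-D3(BJ)/def2-SVP, in electronic energy, moves the barrier, counted from the reactant at its lowest located minimum, by 0.9 kcal/mol, which counts as about the same, and going from the gas phase to the SMD (solvation model based on density) continuum model of toluene at B3LYP-D3(BJ)/def2-SVP, in electronic energy, moves the barrier, counted from the reactant at its lowest located minimum, by 0.4 kcal/mol, which counts as about the same.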